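The step as drawn is `C(=O)(C)N(c1[c:1]c(-c2csc(n2)Nc2cc(C)ccc2)ccn1)C[CH:2]=[CH2:5]>>s1cc(nc1Nc1cc(C)ccc1)-c1ccnc2[c:1]1[CH2:5][CH:2]CN2C(C)=O`. C1 is a carbon of the pyridine ring; it bears no hydrogen and carries the open valence. One ring neighbour of C1 carries the thiazole ring. The other ring neighbour carries an amide nitrogen, and that nitrogen bears an acetyl group and the allyl chain. In the allyl chain, a methylene group joins the nitrogen to C2, and C2 is double-bonded to the terminal carbon C5.

Which bonds have to change? C1 and C5 are unbonded in the reactant and joined in the product: C5-C1 forms. C5-C2 becomes single, and C2 carries the open valence in the product. This is a six-membered ring closure by an aryl radical on an allyl group.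

How long are these two bonds at the saddle point? The computed structure shows C5-C1 at 2.32 Å at the transition state and a C5-C2 distance of 1.35 Å at the transition state.

And on either side of it? The reactant has C5-C2 of length 1.32 Å in the path's first minimum. The product has C5-C1 at 1.51 Å at the path's end and a C5-C2 distance of 1.49 Å at the end of the path.

How high is the climb to this transition state? For the energies, barriers start from the starting minimum, as gas-phase electronic energy. The neural network potential OrbMol v2 yielded both energies and geometries. The calculation yields a barrier of 6.4 kcal/mol. The barrier belongs to a single initial conformer.

Where does the step finish on the energy scale? The step comes out with a -37.0 kcal/mol reaction energy, between the two end minima. The potential approximates ωB97M-V with def2-TZVPD.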